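Start at the reactant end of the path, with the reaction as drawn: `Cc1ccc(/[N:8]=[CH:6]/[CH:7]=[C:3](/C)[CH3:2])cc1>>Cc1ccc([NH:8]/[CH:6]=[CH:7]\[C:3](C)=[CH2:2])cc1`. On the left, N8 is double-bonded to C6, C6 is singly bonded to C7, and C7 is double-bonded to C3. C3 carries two methyl groups, and one of their carbons is C2, which holds H2. N8 also carries a benzene ring with a methyl group at its para position. On the right, the former H2 stands on N8 and C2 is a methylene end on C3.

The step drawn here, read from left to right, is a [1,5] sigmatropic shift of hydrogen from a methyl group, cis to the imine carbon and facing the lone pair of nitrogen, to the nitrogen of a 1-azadiene, giving a dienamine.

Read along the chain, the atoms from C2 to N8 are C2, C3, C7, C6 and N8, five in all. H2-N8 forms and H2-C2 breaks. C2-C3 rises to a double bond and C7-C6 rises to a double bond. C3-C7 drops to a single bond and C6-N8 drops to a single bond. The skeleton from C2 to N8 keeps its atoms in the same sequence. What remains open is how the path carries H2 across, and what it costs.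

For the numbers to come, unless something else is named, barriers are counted from the minimum at the reactant end of the path and given in electronic energy, in the gas phase, at B3LYP-D3(BJ)/def2-SVP. By bond order is meant the Wiberg bond order in the IAO basis, by charge the IAO charge.

Take H2 with its two neighbours, C2 and N8: the point at 26% of the stretch of the path in which the bonds change has an electronic energy at B3LYP-D3(BJ)/def2-SVP in the gas phase of 16.4 kcal/mol above the minimum at the reactant end of the path, with 1.63 Å for H2-N8 (bond order 0.15), 1.14 Å for H2-C2 (0.77).

Where on the path does the transition state lie? The transition state is reached at 44% of the stretch of the path in which the bonds change.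

And how far have the two bonds to H2 changed there? The two forming and breaking bonds have made 52% of their change in bond order at the transition state, on average: by that measure (under 40% early, over 60% late) it is central; where it lies on the way, in per cent of the stretch, is another measure. Along the path the bonds change in one stage.

How high is that transition state? The calculation gives a 25.3 kcal/mol barrier above the minimum at the reactant end of the path, in electronic energy at B3LYP-D3(BJ)/def2-SVP in the gas phase. Beside it stands a 29.0 kcal/mol barrier above the minimum at the reactant end of the path, in electronic energy at ωB97M-V/def2-TZVP//B3LYP-D3(BJ)/def2-SVP in the gas phase.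

Beyond the transition state, take H2-N8 and H2-C2 once more: the point at 96% of the stretch of the path in which the bonds change has an electronic energy at B3LYP-D3(BJ)/def2-SVP in the gas phase of 9.3 kcal/mol above the minimum at the reactant end of the path, with 1.02 Å for H2-N8 (bond order 0.82), 1.93 Å for H2-C2 (0.06).

The path goes on beyond the point at 96% of that stretch: the energy there is still 7.5 kcal/mol above the minimum at the product end of the path. Computed for the step as a whole is a reaction energy that comes to 1.8 kcal/mol between the minima at the two ends of the path, in electronic energy at B3LYP-D3(BJ)/def2-SVP in the gas phase.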